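How close does a forecast made from the bare structures come to the calculated transition state of this step?

Let us begin with what the forecaster had in hand. It could see the structures, the bonds that change, the level and the medium, and it could see no number of the calculation. The step as drawn is `F[C:2]([CH:7]=[CH2:9])=[CH2:5].O=[N+]([O-])/[CH:6]=[CH:3]/C(F)(F)F>>O=[N+]([O-])[C@H:6]1[CH2:9][CH:7]=[C:2](F)[CH2:5][C@@H:3]1C(F)(F)F`. The step drawn here, read from left to right, is a Diels-Alder reaction. Partner A is `[CH2:9]=[CH:7][C:2](=[CH2:5])F`, which bears C2, C5, C7 and C9, and partner B is `O=[N+]([O-])/[CH:6]=[CH:3]/C(F)(F)F`, which bears C3 and C6. C2 carries the fluorine, C6 carries the nitro group and C3 carries the trifluoromethyl group. C9-C6 forms and C5-C3 forms, so a six-membered ring closes. C7-C2 rises to a double bond, while C9-C7, C2-C5 and C6-C3 each drops to a single bond.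

The forecaster reasoned that the nitro and trifluoromethyl groups would draw electron density out of C6-C3. It reasoned that the empty orbital of partner B would be concentrated on C3. The largest filled lobe of partner A was thought to sit on C5. Matching these lobes, C5-C3 should stand shorter than C9-C6 at the transition state. The forecaster argued that the pull of the two groups would ease the electronic cost, but that partner A would be only moderately nucleophilic. It expected the loss of entropy on bringing two molecules together to add to the free-energy barrier. The forecaster reasoned that one short bond and one long bond would average to intermediate progress, so it concluded that the transition state would be central.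

Now to the calculation. It locates a saddle point with a single imaginary frequency of 382i cm-1, and the path has a single stage. The optimised structure has a C5-C3 distance of 2.13 Å at the transition state. The forecast of 2.15 Å for C5-C3 turned out 0.02 Å too long, which counts as a hit. At the other terminus stands a C9-C6 distance of 2.48 Å. The forecast of 2.60 Å for C9-C6 turned out 0.12 Å too long, which counts as a hit. The finished ring carries a C5-C3 distance of 1.55 Å at the product end of the path and a C9-C6 distance of 1.54 Å.

Lengths are one measure, and electrons give another. For the bonds themselves, bond orders are Wiberg bond orders in the IAO basis and charges are IAO charges, at B3LYP-D3(BJ)/def2-SVP. Within partner A the saddle point has C7-C2 with a bond order of 1.28 at the transition state, C9-C7 with a bond order of 1.62 and C2-C5 with a bond order of 1.44. The drawn double bond of partner B appears as C6-C3 with a bond order of 1.45. The new bonds appear as C5-C3 with a bond order of 0.40 and C9-C6 with a bond order of 0.23. C5-C3 has covered 40% of the way to its product bond order, and C9-C6 has covered 23% of the way to its product bond order. On average the two forming bonds stand at 32% of their change in bond order. The blind forecast that the transition state would be central does not hold: the transition state is early.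

That leaves the energies. What follows is free energy (harmonic, 1 M) at ωB97M-V/def2-TZVP on geometries from B3LYP-D3(BJ)/def2-SVP in the gas phase, with each barrier counted from the separated molecules, wherever nothing else is named. Across the whole step the calculation gives a -35.7 kcal/mol reaction energy in free energy (harmonic, 1 M) between the separate, relaxed molecules of the two sides at ωB97M-V/def2-TZVP//B3LYP-D3(BJ)/def2-SVP in the gas phase. Shaping the first molecule takes 16.1 kcal/mol of electronic energy to distort partner A into its transition-state shape at B3LYP-D3(BJ)/def2-SVP in the gas phase. The second molecule takes 12.0 kcal/mol of electronic energy to distort partner B into its transition-state shape at B3LYP-D3(BJ)/def2-SVP in the gas phase. Against these costs stands an electronic interaction energy of -22.9 kcal/mol between the two distorted partners at the transition state at B3LYP-D3(BJ)/def2-SVP in the gas phase. For the climb itself, the electronic profile has a barrier of 5.1 kcal/mol in electronic energy above the separated molecules at B3LYP-D3(BJ)/def2-SVP in the gas phase. In free energy, the climb comes out as a barrier of 26.8 kcal/mol in free energy (harmonic, 1 M) above the separated molecules at ωB97M-V/def2-TZVP//B3LYP-D3(BJ)/def2-SVP in the gas phase. The blind forecast of 24.0 kcal/mol for the barrier in free energy (harmonic, 1 M) above the separated molecules at ωB97M-V/def2-TZVP//B3LYP-D3(BJ)/def2-SVP in the gas phase turned out 2.8 kcal/mol too low.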